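A hydroxyl group on each alkene carbon, and an amino group on the oxygen of a vinyl ether-type link: that is what sits at the reacting atoms in `O/[CH:8]=[CH:4]\O.C=[CH:7][O:3]N>>C=[CH:7][CH:8](O)[CH:4](O)[O:3]N`. A class here gathers steps in which the same bonds change; in this step a carbon-carbon bond forms, a carbon-oxygen bond forms, a carbon-oxygen bond breaks and a carbon-carbon double bond becomes a single bond; its fellow members are steps that start from two molecules, from a public data set, recomputed here. The class takes in which changing bonds share an atom and leaves out all else in a structure; in size the members go up to 10 non-hydrogen atoms. One molecule, `O/[CH:8]=[CH:4]\O`, is ethene with a hydroxyl group on each carbon, and as drawn the two hydroxyl groups stand on the same side of the double bond between C4 and C8. Each of those two carbons bears one hydrogen as well. The other molecule, `C=[CH:7][O:3]N`, has a vinyl group: its inner carbon, C7, bears one hydrogen and is joined to O3, and its outer carbon is a methylene end. O3 carries the amino group through an oxygen-nitrogen bond. Two bonds form and one breaks. C7-C8 forms, O3-C4 forms, and C7-O3 breaks, while C4-C8 drops to a single bond. At the saddle point the reacting atoms form a ring of four atoms. In the product, `C=[CH:7][CH:8](O)[CH:4](O)[O:3]N`, C8 bears the vinyl group through its new bond to C7, along with its hydroxyl group and hydrogen, and C4 bears O3 with its amino group, along with its own hydroxyl group and hydrogen. Gas phase, electronic energies, barriers from the separated molecules; the geometries come from B3LYP-D3(BJ)/def2-SVP. This step's barrier is 52.7 kcal/mol at B3LYP/def2-SVP and 47.0 kcal/mol at B3LYP-D3(BJ)/def2-SVP: it moves by -5.7 kcal/mol. That move has a median of -6.4 kcal/mol in its class (179 steps computed alike) and runs from -8.1 kcal/mol to -5.2 kcal/mol in eight of ten: this step lies inside that span. For a next step of this class computed alike, add the class's median to its barrier at B3LYP/def2-SVP and allow 1.7 kcal/mol either way for the barrier at B3LYP-D3(BJ)/def2-SVP: eight of ten or more of the counted steps lay inside. If nothing is added, this step's barrier at B3LYP/def2-SVP is 5.7 kcal/mol off the one at B3LYP-D3(BJ)/def2-SVP; the sum with the median, 46.3 kcal/mol, is 0.7 kcal/mol off, within the allowance. This step is one of the 179 steps counted.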